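Let us begin with what the forecaster has in front of it: the drawn structures, the bonds that change, the level, the medium and what is asked. It has no energy, no distance and no bond order from the calculation.

We write the step across the board as `Clc1ccccc1[C:8]([O:3][CH2:5][C:9]#[CH:2])=[CH2:6]>>Clc1ccccc1[C:8](=[O:3])[CH2:6][CH:2]=[C:9]=[CH2:5]`. As drawn, from left to right, this step is a propargyl Claisen-type [3,3]-sigmatropic rearrangement to an allene.

Now we read the drawing. The chain C6, C8, O3, C5, C9, C2 runs through six atoms. C6-C2 forms between the methylene end of the enol ether and the alkyne terminus, and O3-C5 breaks, so the propargylic carbon leaves the oxygen. C8-O3 rises to a double bond and C6-C8 drops to a single bond, which gives the ketone. C5-C9 rises to a double bond and C9-C2 drops to a double bond, which gives the allene. The aryl ring with its chlorine stays on C8.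

What should such a step cost? The forecaster reasoned that no charges or radicals would need to develop. The forecaster judged that the aryl ring on C8 should do little to the transition state. The forecaster thought that the main cost would lie in bending the chain into a ring and in partly breaking a strong carbon-oxygen bond before the carbonyl bond would be paid back. The forecaster argued that the linear alkyne would have to bend, and that this should push the barrier upward from that of the simplest ether of this kind. The forecaster inferred a single figure for the barrier from these costs. For the transition state, the forecaster pictured C6-C2 as still long and O3-C5 as stretched. The forecaster concluded that both partial bonds would stand at intermediate extents, and that the transition state should be central.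

Now we walk the path as the calculation has it. The path runs in one stage. The saddle point on it carries a single imaginary frequency of 508i cm-1. Of the stretching of the two forming and breaking bonds in the imaginary mode, C6-C2 makes up 54%.

Take the bond that breaks, with O3-C5 measuring 1.43 Å at the reactant end of the path. Along the path we come to O3-C5 measuring 1.70 Å at the transition state. The forecast of 1.95 Å for O3-C5 was 0.25 Å too long.

Now the bond that forms, which ends as C6-C2 measuring 1.51 Å at the product end of the path. Going back along the path, the calculation has C6-C2 measuring 2.09 Å at the transition state. The forecast of 2.22 Å for C6-C2 was 0.13 Å too long, which counts as a hit.

How high is the climb to that structure? Barriers are counted from the minimum at the reactant end of the path; unless something else is named they are given in electronic energy, in the gas phase, at ωB97M-V/def2-TZVP//B3LYP-D3(BJ)/def2-SVP. The barrier in electronic energy above the minimum at the reactant end of the path in the gas phase, always with the saddle point and the minima on both sides as optimised at B3LYP-D3(BJ)/def2-SVP, comes to 23.0 kcal/mol at B3LYP-D3(BJ)/def2-SVP, 23.2 kcal/mol at B3LYP-D3(BJ)/def2-TZVP, 22.9 kcal/mol at PBE0-D3(BJ)/def2-TZVP, 28.5 kcal/mol at ωB97X-D/def2-TZVP and 28.3 kcal/mol at ωB97M-V/def2-TZVP. The blind forecast of 31.0 kcal/mol for the barrier in electronic energy above the minimum at the reactant end of the path at ωB97M-V/def2-TZVP//B3LYP-D3(BJ)/def2-SVP in the gas phase was 2.7 kcal/mol too high.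

The full step carries a reaction energy of -25.9 kcal/mol in electronic energy between the minima at the two ends of the path at ωB97M-V/def2-TZVP//B3LYP-D3(BJ)/def2-SVP in the gas phase.

What of the medium? Going from the gas phase to the SMD (solvation model based on density) continuum model of acetonitrile at B3LYP-D3(BJ)/def2-SVP, in electronic energy, moves the barrier, counted from the reactant at its lowest located minimum, by 0.4 kcal/mol, which counts as about the same. Going from the gas phase to the SMD (solvation model based on density) continuum model of toluene at B3LYP-D3(BJ)/def2-SVP, in electronic energy, moves the barrier, counted from the reactant at its lowest located minimum, by 0.2 kcal/mol, which counts as about the same.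

The remaining question is how far each bond has come. Charges are IAO charges and bond orders are Wiberg bond orders in the IAO basis, at B3LYP-D3(BJ)/def2-SVP. Along the path C6-C2 and O3-C5 change together. The two bonds drawn as forming and breaking carry a bond order of 0.40 for C6-C2 at the transition state and a bond order of 0.61 for O3-C5. On the oxygen side of the ring we find a bond order of 1.25 for C8-O3 and a bond order of 1.45 for C6-C8. On the other side stand a bond order of 1.31 for C5-C9 and a bond order of 2.41 for C9-C2. C6-C2 has made 40% of its change in bond order. O3-C5 has made 35% of its change in bond order. On average the two forming and breaking bonds stand at 38% of their change in bond order. The calculation also assigns a synchronicity of 0.94 at the transition state. The blind forecast that the transition state would be central does not hold: the transition state is early.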